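`CCC[C:1]#[N+:8][S-:6].FC(F)(F)[C:4]#[CH:7]>>CCC[c:1]1[n:8][s:6][cH:7][c:4]1C(F)(F)F`

`CCC[C:1]#[N+:8][S-:6].FC(F)[C:4]#[CH:7]>>CCC[c:1]1[n:8][s:6][cH:7][c:4]1C(F)F`

One class holds both reactions shown: taken from left to right as drawn, either one is a 1,3-dipolar cycloaddition of a nitrile sulfide to an alkyne.

The single change between the two structures lies in the alkyne: the group on C4 is a trifluoromethyl group in the trifluoromethyl member and a difluoromethyl group in the difluoromethyl member, where a hydrogen atom stands in place of one fluorine atom. On the left-hand side of each reaction stand two separate molecules. One is the nitrile sulfide, with a propyl chain on C1, C1 bonded to N8 and N8 to S6, a positive formal charge on N8 and a negative one on S6. The other is the terminal alkyne, with C4 triply bonded to C7 and a hydrogen atom on C7. On the right-hand side of each stands one molecule, a five-membered ring of C1, N8, S6, C7 and C4. That side has two bonds absent from the left-hand side, C1-C4 and S6-C7, and both belong to the ring. No bond is gone as drawn. C1-N8 and C4-C7, triple bonds on the left-hand side, are drawn as ring bonds on the right-hand side, and both formal charges are gone. The changed group sits directly on C4, an atom whose bonds change: on an alkyne carbon on the left-hand side, on the ring carbon bonded to C1 on the right-hand side.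

Reaction energies are ranked with their signs, the more negative being the lower, and not ranked at 1.0 kcal/mol or less apart; the four reaction energies are electronic energies, computed at B3LYP-D3(BJ)/def2-SVP; both reaction energies are defined alike: the difference between the separate, relaxed molecules of the two sides, with the left-hand side subtracted; reactants and products keep their gas-phase structures, and the solvent model is applied to these in a single-point calculation.

The trifluoromethyl member's reaction energy in the gas phase amounts to -88.0 kcal/mol, the difluoromethyl member's to -86.2 kcal/mol; the two differ by 1.8 kcal/mol, with the trifluoromethyl member the lower.

Taken in a conductor-like polarizable continuum model of toluene, the reaction energy is -85.3 kcal/mol in the trifluoromethyl member's case and -83.6 kcal/mol in the difluoromethyl member's: the trifluoromethyl member is lower in reaction energy by 1.7 kcal/mol.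

The difference, the difluoromethyl member's reaction energy less the trifluoromethyl member's, is what a formal exchange would cost or give: the difluoromethyl member's reaction forwards together with the trifluoromethyl member's backwards.

As the medium changes, the trifluoromethyl member's reaction energy shifts by +2.7 kcal/mol, the difluoromethyl member's by +2.6 kcal/mol; the difference was +1.8 kcal/mol and becomes +1.7 kcal/mol: a change of 0.1 kcal/mol.

The count for this class covers 363 pairs built from 281 reactions: this change of medium shifts a reaction energy by 1.8 kcal/mol and the difference within a pair by 0.2 kcal/mol, median sizes; in eight pairs out of ten the difference changes by at most 0.6 kcal/mol; ranking is possible in the gas phase for 186 pairs: in the conductor-like model of toluene the ranking comes out the same in 176, opposite in none, too close to call in 10; this pair was itself counted.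

If a further pair from the class is to be judged, take the difference as it stands in the gas phase and use that value in the conductor-like model of toluene: eight pairs out of ten stay within 0.6 kcal/mol; of the 186 ranked pairs the ranking survives in 176; the 0.2 kcal/mol of a difference compares with 1.8 kcal/mol for a reaction energy on its own: at least double; agreement between the two settings is counted; the accuracy of the continuum model is a separate matter.

For this pair the rule is off by 0.1 kcal/mol, a miss within the 0.6 kcal/mol that covers eight pairs in ten; in the gas phase as in the conductor-like model of toluene, the lower reaction energy belongs to the trifluoromethyl member.

How often such an estimate holds was counted on some computed cases of the class; for further cases it may hold less often.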